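`CO[C:7](=O)[C@@:4]1(C)[CH:6]=[CH:3][CH:8]=[C:1]1Cl`

Let us start with what sits on the board. We have a five-membered ring with a quaternary carbon, C4, which carries a methyl group and the ester group, the latter joined through its carbonyl carbon C7. Right next to C4 stands C1, which carries the chlorine. The ring has its two double bonds between C1 and C8 and between C3 and C6. The reaction as drawn is `CO[C:7](=O)[C@@:4]1(C)[CH:6]=[CH:3][CH:8]=[C:1]1Cl>>CO[C:7](=O)[C@@:1]1(Cl)[C:4](C)=[CH:6][CH:3]=[CH:8]1`. C7-C1 forms and C7-C4 breaks, so C1 ends up holding both the chlorine and the ester group, while C4 keeps its methyl group. Around the ring, C4-C6 rises to a double bond, C8-C3 rises to a double bond, C1-C8 drops to a single bond and C3-C6 drops to a single bond.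

The step drawn here, read from left to right, is a [1,5]-sigmatropic shift of an acyl group around a cyclopentadiene ring.

The forecaster pictured C7 bridging both ring carbons at once through its pi system. It expected this bridging to keep the barrier below that of a migrating alkyl group. The forecaster reasoned that a shift close to level in energy should pass through a symmetric bridging structure. In such a structure the breaking and forming bonds would be equally developed, so the two should change together and the transition state should sit centrally. The path would then run in one smooth stage, with no intermediate along the way.

Now we walk the path. Energies are given in electronic energy at B3LYP-D3(BJ)/def2-SVP in the gas phase and a barrier is counted from the minimum at the reactant end of the path, unless something else is named. Alongside that, bond orders are Wiberg bond orders in the IAO basis.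

We put the pen on C7, with its links to C4 and C1, and once 3% of the stretch of the path in which the bonds change lies behind, the electronic energy at B3LYP-D3(BJ)/def2-SVP in the gas phase has come to 9.7 kcal/mol above the minimum at the reactant end of the path; C7-C1 measures 2.26 Å (bond order 0.05), C7-C4 measures 1.59 Å (0.85).

How high is the pass? The calculation gives a barrier of 34.0 kcal/mol in electronic energy above the minimum at the reactant end of the path at ωB97M-V/def2-TZVP//B3LYP-D3(BJ)/def2-SVP in the gas phase. Beside it stands a barrier of 31.5 kcal/mol in electronic energy above the minimum at the reactant end of the path at B3LYP-D3(BJ)/def2-SVP in the gas phase. The blind forecast of 26.0 kcal/mol for the barrier in electronic energy above the minimum at the reactant end of the path at B3LYP-D3(BJ)/def2-SVP in the gas phase came out 5.5 kcal/mol too low.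

Where does the transition state lie? 46% of the stretch of the path in which the bonds change lies before the transition state. The blind forecast that the transition state would be central holds: judged by how far the bond changes have come at the transition state, 51% on average (under 40% early, over 60% late), the transition state is central; the per cent of the stretch says where it lies on the way, which is another measure.

Do the two bonds at C7 change together or one after the other? The blind forecast that the two bonds would change together along the path is left without a verdict here.

As for the profile, the forecast that the path would run in one stage holds: the path runs in one stage.

Beyond the saddle point our pen returns to C7, with its links to C1 and C4, and once 50% of the stretch of the path in which the bonds change lies behind, the electronic energy at B3LYP-D3(BJ)/def2-SVP in the gas phase has come to 31.2 kcal/mol above the minimum at the reactant end of the path; C7-C1 measures 1.91 Å (bond order 0.46), C7-C4 measures 2.00 Å (0.32).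

From the point at 50% of that stretch the energy has 30.5 kcal/mol yet to fall to the minimum at the product end of the path. The calculation reports a reaction energy that comes to 0.7 kcal/mol in electronic energy between the minima at the two ends of the path at B3LYP-D3(BJ)/def2-SVP in the gas phase.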